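The question is this: what happens to the barrier of the cycloaddition of a nitrile ylide to a terminal alkyne when the group on the alkyne's side chain is changed from trifluoromethyl to methoxymethyl?

The trifluoromethyl member is drawn as `c1ccc([C:9]#[N+:4][CH2-:7])cc1.FC(F)(F)C[C:1]#[CH:8]>>FC(F)(F)C[C:1]1=[CH:8][C:9](c2ccccc2)=[N:4][CH2:7]1`, and the methoxymethyl member differs in the alkyne alone, `[CH:8]#[C:1]CCOC`. In the dipole `c1ccc([C:9]#[N+:4][CH2-:7])cc1`, C9 carries the phenyl ring, N4 stands next to it, and C7 is the methylene end. In the alkyne, C8 carries a hydrogen and C1 carries a methylene. Two bonds form, C9-C8 and C7-C1, and the ring that closes holds C1, C8, C9, N4 and C7. The changed group stands on the methylene attached to C1. It sits further off: one carbon lies between it and the nearest reacting atom.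

The forecaster reasoned that anything drawing electron density out of the alkyne should ease the approach of a nucleophilic dipole. It expected the trifluoromethyl group to deplete C1 and C8 through the intervening methylene, and it expected the methoxymethyl group to do so more weakly. The forecaster judged that the methylene would attenuate the effect. The forecaster concluded that the trifluoromethyl member would have the lower barrier, and it named a gap.

What follows is electronic energy at ωB97M-V/def2-TZVP on geometries from B3LYP-D3(BJ)/def2-SVP in the gas phase wherever nothing else is named, with each barrier counted from the separated molecules. The blind forecast that the trifluoromethyl member would have the lower barrier holds: the barrier in electronic energy above the separated molecules at ωB97M-V/def2-TZVP//B3LYP-D3(BJ)/def2-SVP in the gas phase for the trifluoromethyl member, 7.4 kcal/mol, is lower than that for the methoxymethyl member, 11.4 kcal/mol. As for the size of the gap, the blind forecast of 1.5 kcal/mol for the gap by which the trifluoromethyl member would lie below the other, both barriers taken in electronic energy above the separated molecules at ωB97M-V/def2-TZVP//B3LYP-D3(BJ)/def2-SVP in the gas phase, came out 2.5 kcal/mol too small. The barrier in electronic energy above the separated molecules at ωB97M-V/def2-TZVP//B3LYP-D3(BJ)/def2-SVP in the gas phase of the methoxymethyl member lies 4.0 kcal/mol above that of the trifluoromethyl member.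

Now the transition states. The changed group stands on the C1 side of the alkyne. The bond to ask about next is C7-C1, then C9-C8. C7-C1 at the transition state of the trifluoromethyl member, 2.55 Å, is longer than C9-C8, 2.44 Å. In the other member, C9-C8 at the transition state of the methoxymethyl member, 2.44 Å, is shorter than C7-C1, 2.52 Å. Set side by side, the two members are about the same in the C9-C8 distance, the C7-C1 distance, the mean share of their change in bond order that the two forming bonds have made and the synchronicity, all at the transition state.

Next comes the progress of each bond. Bond orders are Wiberg bond orders in the IAO basis, at B3LYP-D3(BJ)/def2-SVP. C7-C1 and C9-C8 are about equally far along at the transition state of the trifluoromethyl member, and at the transition state of the methoxymethyl member, C7-C1 and C9-C8 are about equally far along. On the position along the path, the transition state is early in both members.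

The ring product of the trifluoromethyl member is `FC(F)(F)CC1=CC(c2ccccc2)=NC1`. At this end of the path, the reaction energy in electronic energy between the separate, relaxed molecules of the two sides at ωB97M-V/def2-TZVP//B3LYP-D3(BJ)/def2-SVP in the gas phase for the methoxymethyl member, -96.6 kcal/mol, is higher than that for the trifluoromethyl member, -97.9 kcal/mol.

A second pair of barriers closes the answer: the barrier in electronic energy above the separated molecules at B3LYP-D3(BJ)/def2-SVP in the gas phase for the trifluoromethyl member, 4.6 kcal/mol, is lower than that for the methoxymethyl member, 8.1 kcal/mol.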